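Notes to self on the diimine-to-aziridine step. The forecaster could see the two drawn structures, the list of bonds that change, and the method; it could see no geometry of the saddle point and no energy. The reaction as drawn is `[H]/N=[C:3](\[CH:5]=[N:1]/[H])[CH2:2]C>>[H]/N=[C:3]1/[NH:1][CH:5]1[CH2:2]C`. The reactant is `[H]/[N:1]=[CH:5]\[C:3]([CH2:2]C)=N/[H]`, an open chain with two imine groups on neighbouring carbons, and the ethyl group hangs on C3 through C2. The product is `[H]/N=[C:3]1/[NH:1][CH:5]1[CH2:2]C`, a three-membered ring made of C3, N1 and C5, with the other imine group outside the ring on C3 and the ethyl group now on C5. Reading the two drawings side by side: C2-C3 breaks, C2-C5 forms, C3-N1 forms, and C5-N1 drops to a single bond. The reacting atoms C2, C3, C5 and N1 make up a ring of four atoms at the transition state.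

Now the forecast. The forecaster reasoned that cutting a full carbon-carbon single bond to an alkyl group would be costly, with no lone pair at C3 to assist. It pictured the migrating ethyl group as only partly bonded to both carbons at the saddle point. The forecaster thought that N1 would have to bend inward toward C3, and that it would give up its double bond to C5 while closing a small ring. It expected only slight help from the ethyl group as a donor, and it expected the imine nitrogen on C3 to spread some of the developing density without changing the cost much. On the barrier it therefore guessed a very costly step. The forecaster judged that the ring product should lie well above the open diimine. It inferred that the transition state should look like the upper side, meaning late. The forecaster concluded that C2-C3 should be largely broken there, and that C3-N1 should already be fairly short.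

The saddle point and the energies are the RGD1 data set's: electronic energies at B3LYP-D3/TZVP in the gas phase, each side as the set optimised it. The set assigned the saddle point to this reaction with a trained classifier and reports no path followed from it at a DFT level. Bond orders (Wiberg, IAO basis) and IAO charges are ours, at B3LYP-D3(BJ)/def2-SVP on the set's geometries.

I take the geometry of the four-atom ring before the energies. For the breaking bond the optimised saddle point has C2-C3 at 2.21 Å at the transition state. On that distance: the forecast of 2.15 Å for C2-C3 is 0.06 Å shorter than the calculated value and counts as a hit. The ring-closing contact is the next one to check, and the same structure has C3-N1 at 2.45 Å. The forecast of 1.85 Å for C3-N1 is 0.60 Å shorter than the calculated value. The third bond is the new attachment of the ethyl group, and here the structure shows C2-C5 at 1.88 Å.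

The bond orders describe the same picture in another currency. The Wiberg analysis gives a C2-C3 bond order of 0.29, a C2-C5 bond order of 0.49 and a C3-N1 bond order of 0.24. The imine bond inside the reacting ring comes with a C5-N1 bond order of 1.44. Expressed as shares of each bond's change between the reactant and the product: C2-C3 has made 71% of its change in bond order, and C2-C5 has made 48% of its change in bond order. For the ring closure, C3-N1 has made 18% of its change in bond order. Comparing the pairs at the saddle point: at the transition state, C2-C3 is further along than C2-C5, and at the transition state, C2-C5 is further along than C3-N1. As an overall figure, the three forming and breaking bonds have made 46% of their change in bond order on average at the transition state. As for where the saddle point sits between the two sides: the blind forecast that the transition state would be late does not hold: the transition state is central.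

Energies come at the end of these notes. Between the two minima the data set has a 21.6 kcal/mol reaction energy. For the way back there is a reverse barrier of 59.8 kcal/mol above the product. In the forward direction the calculation finds a barrier above the reactant that comes to 81.4 kcal/mol. Set against this number, the blind forecast of 65.0 kcal/mol for the barrier lies 16.4 kcal/mol under the calculated value.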